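`CCOC(=O)C[C@:8]1([F:6])[N:2]=[N:1]1`

Notes for later: the fluorinated diazirine with the ester arm.

Start at C8, the ring carbon. Two groups sit on it outside the ring: F6, a lone fluorine, and a methylene group that leads on to the ester group. The carbonyl carbon of the ester group is bonded to that methylene, so the ester group is one atom removed from C8, and its far oxygen carries an ethyl group. The other two bonds of C8 go to N1 and N2, which are joined to each other by a double bond. The ring as drawn has three members.

Here is the step as drawn: `CCOC(=O)C[C@:8]1([F:6])[N:2]=[N:1]1>>CCOC(=O)C[C:8][F:6].[N:2]#[N:1]`.

As drawn, from left to right, this step is a loss of dinitrogen from a diazirine to a carbene.

Reading across the arrow, two bonds break, C8-N2 and C8-N1. N1 and N2 leave as one molecule, drawn with a triple bond. That leaves C8 with just two neighbours, F6 and the methylene carbon. Nothing in the ester group or the ethyl group is drawn any differently on the two sides.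

Conventions for everything below: unless something else is named, barriers are counted from the minimum at the reactant end of the path and given in electronic energy, in the gas phase, at B3LYP-D3(BJ)/def2-SVP. By bond order is meant the Wiberg bond order in the IAO basis, by charge the IAO charge.

Keep an eye on C8 and its two ring neighbours, N1 and N2. How long are C8-N2 and C8-N1 at a point on the climb? 23% into the stretch of the path in which the bonds change, the electronic energy at B3LYP-D3(BJ)/def2-SVP in the gas phase stands at 33.0 kcal/mol above the minimum at the reactant end of the path; C8-N2 is 1.89 Å long (bond order 0.67), C8-N1 is 1.62 Å long (0.81).

Next, the top of the path, with C8 still in view. Where does the transition state lie? The transition state lies at 34% of the stretch of the path in which the bonds change. And how high does it stand? The calculation finds a barrier of 35.1 kcal/mol in electronic energy above the minimum at the reactant end of the path at B3LYP-D3(BJ)/def2-SVP in the gas phase. Next to it stands a barrier of 36.5 kcal/mol in electronic energy above the minimum at the reactant end of the path at ωB97M-V/def2-TZVP//B3LYP-D3(BJ)/def2-SVP in the gas phase. Is this transition state early or late? At the transition state the two breaking bonds stand, on average, at 37% of their change in bond order; under 40% counts as early and over 60% as late, so it is early; the per cent of the stretch measures something else, the place on the way. The path runs in one stage.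

Now the far side of the top, and N1 and N2 again. How long are C8-N2 and C8-N1 where the stretch runs out? 100% into the stretch of the path in which the bonds change, the electronic energy at B3LYP-D3(BJ)/def2-SVP in the gas phase stands at 16.3 kcal/mol above the minimum at the reactant end of the path; C8-N2 is 2.76 Å long (bond order 0.04), C8-N1 is 2.53 Å long (0.06). The point at 100% of that stretch is not the path's end: its energy stands 6.2 kcal/mol above the minimum at the product end of the path. The step has a reaction energy that comes to 10.1 kcal/mol in electronic energy between the minima at the two ends of the path at B3LYP-D3(BJ)/def2-SVP in the gas phase.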